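On the board we have `C[C:4](=O)[O:3]/[CH:2]=[CH:9]\[CH:5]=[N:1]\c1ccc(C(F)(F)F)cc1>>C[C:4](=O)[N:1](c1ccc(C(F)(F)F)cc1)/[CH:5]=[CH:9]\[CH:2]=[O:3]`. The forecaster thought of a single concerted handover of the acyl group across the chain. The step drawn here, read from left to right, is a 1,5-shift of an acyl group from oxygen to nitrogen.

Let us walk along the left side of the drawing with the pen. C4 carries a methyl group and a carbonyl oxygen, and it is bonded to O3. O3 is joined to C2, C2 is double-bonded to C9, C9 is joined to C5, and C5 is double-bonded to N1. N1 carries a benzene ring with a trifluoromethyl group opposite the nitrogen. On the right side C4 is bonded to N1, and the chain runs N1, C5, C9, C2, O3 with its double bonds shifted along. So N1-C4 forms and O3-C4 breaks. In the chain, C5-C9 rises to a double bond and C2-O3 rises to a double bond. N1-C5 drops to a single bond and C9-C2 drops to a single bond.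

What would somebody with only these structures make of the height and the shape of this step? The forecaster reasoned that the lone pair on N1 would be less available than an amine lone pair, mistakenly taking it to be conjugated with the chain, whereas this imine lone pair lies in the plane, outside the chain's π system. It reasoned that the ring with the trifluoromethyl group would dull that nitrogen further. The forecaster judged O3 a good leaving group because it would end up as an aldehyde carbonyl. The forecaster expected a roughly balanced transition state, with both bonds to C4 partly formed. The forming N1-C4 bond should be the longer of the two at that point. The breaking bond would start shorter, and the poorer nucleophile would lag. The forecaster reasoned that no solvent would be there to support the polarised tetrahedral arrangement at C4. It concluded that this would weigh on the barrier.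

Now we turn to the calculation and take the energies. For all of them, the level is ωB97M-V/def2-TZVP//B3LYP-D3(BJ)/def2-SVP in the gas phase and the energies are given in electronic energy, unless something else is named; a barrier is counted from the reactant at its lowest located minimum. We begin with the balance between the two sides of the drawing, where the calculation gives a reaction energy of 0.0 kcal/mol in electronic energy between the separate, relaxed molecules of the two sides at ωB97M-V/def2-TZVP//B3LYP-D3(BJ)/def2-SVP in the gas phase. Next comes the climb itself, and here we have a barrier of 16.5 kcal/mol in electronic energy above the reactant at its lowest located minimum at ωB97M-V/def2-TZVP//B3LYP-D3(BJ)/def2-SVP in the gas phase. The blind forecast of 27.0 kcal/mol for the barrier in electronic energy above the reactant at its lowest located minimum at ωB97M-V/def2-TZVP//B3LYP-D3(BJ)/def2-SVP in the gas phase was 10.5 kcal/mol too high.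

Let us stay with the two bonds at C4 and take the one that breaks. The optimised structures have O3-C4 measuring 1.39 Å at the reactant end of the path and O3-C4 measuring 1.62 Å at the transition state. The forecast of 1.85 Å for O3-C4 was 0.23 Å too long.

Now the nitrogen side, read from the other end of the drawing. Along the computed path we find N1-C4 measuring 1.45 Å at the product end of the path and N1-C4 measuring 1.84 Å at the transition state. The forecast of 2.05 Å for N1-C4 was 0.21 Å too long.

Lengths are one measure, and the electrons give us another; the charges are IAO charges and the bond orders are of Wiberg's kind, in the IAO basis, at B3LYP-D3(BJ)/def2-SVP. Three atoms deserve a place on the board. The path opens with C4 with a charge of 0.54 e at the reactant end of the path, N1 with a charge of -0.27 e and O3 with a charge of -0.32 e. The saddle of the path then has C4 with a charge of 0.51 e at the transition state, N1 with a charge of -0.19 e and O3 with a charge of -0.35 e.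

Let us keep the pen on the chain for a moment. Here the calculation has C5-C9 with a bond order of 1.28 and C2-O3 with a bond order of 1.32. Beside them on the board stand N1-C5 with a bond order of 1.57 and C9-C2 with a bond order of 1.49.

That leaves the acyl carbon and its two partners, where we write down N1-C4 with a bond order of 0.47 and O3-C4 with a bond order of 0.60. How far have these two bonds come? N1-C4 has made 48% of its change in bond order, and O3-C4 has made 38% of its change in bond order. By this measure the guess that the nucleophile would lag does not hold, though N1-C4 is the longer bond, as forecast. The two forming and breaking bonds have made 43% of their change in bond order on average, and the step has a synchronicity of 0.88 at the transition state. The blind forecast that the transition state would be central holds: the transition state is central.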